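`O=C(C(F)(F)F)[CH:1]=[CH2:7].O=[N+]([O-])c1ccc([C:8](=[O:4])[O:3][OH:9])cc1>>O=C(C(F)(F)F)[C@H:1]1[CH2:7][O:9]1.O=[N+]([O-])c1ccc([C:8]([OH:4])=[O:3])cc1`

`N#C[CH:1]=[CH2:7].O=[N+]([O-])c1ccc([C:8](=[O:4])[O:3][OH:9])cc1>>N#C[C@H:1]1[CH2:7][O:9]1.O=[N+]([O-])c1ccc([C:8]([OH:4])=[O:3])cc1`

Each of the two reactions drawn here, read from left to right, is an epoxidation of an alkene by a peracid (the Prilezhaev reaction).

What stays the same in both reactions, the trifluoroacetyl member and the cyano member, is the oxidant and the alkene unit that receives its oxygen. The oxidant is a peracid built on a benzene ring. The ring carries a nitro group and, at the opposite ring position, the carbon C8, which holds the carbonyl oxygen O4 and the peroxide oxygen O3; O3 is joined in turn to O9, which bears H9. The alkene has its double bond between C1 and the terminal methylene carbon C7.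

In both members O9 passes from the peracid to the alkene: C7-O9 and C1-O9 form, and C7-C1 drops to a single bond. C1, C7 and O9 then make up a three-membered ring. O9-O3 breaks, O9-H9 breaks, and H9-O4 forms. Within the acid unit, C8-O4 drops to a single bond and O3-C8 rises to a double bond.

The one group that differs sits on C1. In the trifluoroacetyl member C1 carries a carbonyl carbon that bears a trifluoromethyl group; in the cyano member C1 carries a carbon triple-bonded to nitrogen. In each case the changed group stands directly on a reacting atom, one that forms a new bond to O9.

The products are an epoxide, with the trifluoroacetyl group or the cyano group on its ring carbon C1, and the carboxylic acid of the nitro-substituted benzene ring, in which the former H9 sits on O4 and O3 is the carbonyl oxygen.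

Every barrier below is computed at B3LYP-D3(BJ)/def2-SVP in the gas phase; gaps of 1.0 kcal/mol or less are left uncalled; no structure is optimised anew for the other kind of energy: geometries and harmonic frequencies are those of B3LYP-D3(BJ)/def2-SVP; a barrier means, for both members, the height above the separated molecules; zero-point-corrected means that the zero-point energy of the harmonic vibrations is added to the electronic energy.

In electronic energy one finds a barrier of 15.0 kcal/mol for the trifluoroacetyl member and of 16.3 kcal/mol for the cyano member: the trifluoroacetyl member has the lower barrier, by 1.3 kcal/mol.

The trifluoroacetyl member comes to a barrier of 14.8 kcal/mol in the zero-point-corrected energy, the cyano member to one of 16.3 kcal/mol: the trifluoroacetyl member has the lower barrier, by 1.5 kcal/mol.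

The barriers move by -0.2 kcal/mol for the trifluoroacetyl member and by 0.0 kcal/mol for the cyano member between electronic energy and the zero-point-corrected energy; the cyano member's barrier less the trifluoroacetyl member's makes a gap of +1.3 kcal/mol before the change and of +1.5 kcal/mol after, a move of 0.2 kcal/mol.

Taking the counted pairs of the class together, 551 pairs of 404 reactions, a barrier's move has a median size of 0.2 kcal/mol, a gap's move one of 0.1 kcal/mol, and eight of ten gaps move by no more than 0.3 kcal/mol; where the gap is called in electronic energy, in 390 pairs, the order holds in the zero-point-corrected energy in 380, turns in none and is too close to call in 10; the count takes in this pair too.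

If a further pair of this class is in question, the gap in the zero-point-corrected energy is estimated as the gap in electronic energy, plus or minus 0.3 kcal/mol in eight cases of ten; a barrier by itself moves by 0.2 kcal/mol in the median, at least twice as far as a gap (0.1 kcal/mol); what is counted is what the change of the kind of energy does to a pair's gap, not the error of the harmonic treatment.

The gap of this pair moves by 0.2 kcal/mol, which lies within the 0.3 kcal/mol that covers eight cases of ten; the trifluoroacetyl member has the lower barrier in electronic energy and in the zero-point-corrected energy alike: the order holds.

How often such an estimate holds was counted on some computed cases of the class; for further cases it may hold less often.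

Outside that comparison, on the same geometries, ωB97M-V/def2-TZVP gives electronic barriers of 27.4 kcal/mol for the trifluoroacetyl member and 29.3 kcal/mol for the cyano member, though it may overshoot there.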